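`C[C:2]1(C)[N:4]=[N:9][C:6](C#N)(C#N)[S:1]1`

Two methyl groups sit on C2 and two cyano groups on C6, and these two carbons stand on either side of the sulfur atom S1 in the reaction as drawn: `C[C:2]1(C)[N:4]=[N:9][C:6](C#N)(C#N)[S:1]1>>C[C:2](C)=[S+:1][C-:6](C#N)C#N.[N:4]#[N:9]`. The step drawn here, read from left to right, is a loss of dinitrogen from a 2,5-dihydro-1,3,4-thiadiazole to a reactive thiocarbonyl ylide, which goes on to a thiirane in the Barton-Kellogg olefination. The reactant is a five-membered ring with no formal charge, in which S1 links C2 and C6 on one side and the nitrogen pair N4 and N9 links them on the other, N4 to C2 and N9 to C6. Neither C2 nor C6 bears a hydrogen. The product side holds two molecules. One is dinitrogen, made of N4 and N9 alone. The other is the thiocarbonyl ylide, an open chain of C2, S1 and C6 with a formal positive charge on S1 and a formal negative charge on C6. C2-N4 and N9-C6 break, and these two bonds are gone on the product side. No pair of atoms that stands apart in the reactant is bonded in the products. C2-S1 rises to a double bond, and N4-N9, a double bond in the ring, is a triple bond in dinitrogen. The energies are electronic, in the gas phase; by reaction energy is meant the difference between the separate, relaxed molecules of the two sides; both levels are run on one set of geometries, from B3LYP-D3(BJ)/def2-SVP. This step's reaction energy reads -21.1 kcal/mol at M06-2X/def2-TZVP and -17.8 kcal/mol at ωB97M-V/def2-TZVP: a shift of +3.3 kcal/mol. Among the 31 steps counted for this class, the median shift is +3.5 kcal/mol, with eight of ten between +2.2 kcal/mol and +4.1 kcal/mol; this step, one of those counted, lies inside that span. On a further step of the class, add 3.5 kcal/mol to the value at M06-2X/def2-TZVP, and the result estimates that step's reaction energy at ωB97M-V/def2-TZVP; 1.3 kcal/mol is the margin, as far as that span reaches from the median; the margin tells how well the one level can stand in for the other in this class, not how accurate either is. This step by the rule: -21.1 kcal/mol plus 3.5 kcal/mol comes to -17.6 kcal/mol; the value computed at ωB97M-V/def2-TZVP is -17.8 kcal/mol; the difference, 0.2 kcal/mol, is inside the margin.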